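`C[C:7](C)(C)[C@H:2](O)[NH2:4]`

The carbon C2 carries a hydroxyl group, the amino nitrogen N4, one hydrogen and the tertiary carbon C7, which bears three methyl groups. H4 is one of the two hydrogens on N4. The reaction as drawn is `C[C:7](C)(C)[C@H:2](O)[NH2:4]>>C[CH:7](C)C.[H]/[N:4]=[CH:2]\O`. C7-H4 forms, N4-H4 breaks, C7-C2 breaks, and C2-N4 rises to a double bond, so C7 leaves as an alkane while C2 and N4 stay in the second product with the hydroxyl group. The atoms C7, C2, N4 and H4 form a ring of four atoms at the transition state.

The forecaster reasoned that this ring would be poorly suited to orbital overlap. The forecaster judged that the barrier would be governed by that ring and by the need to break a bond to a tertiary centre. The forecaster reasoned that the hydroxyl and amino groups on C2 would favour positive character at that carbon as C7-C2 lengthened. The forecaster concluded that C7-C2 would stretch first and that H4 would complete its transfer onto C7 only late. The forecaster expected an overall energy change close to neutral, so that the transition state should be central. A single stage with no hidden intermediate was expected as well.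

In what comes next, energies are given in electronic energy at B3LYP-D3(BJ)/def2-SVP in the gas phase, unless something else is named, and a barrier is counted from the minimum at the reactant end of the path. By bond order is meant the Wiberg bond order in the IAO basis, by charge the IAO charge.

Look at the distance from C7 to H4 and at C7-C2: 26% into the stretch of the path in which the bonds change, the electronic energy at B3LYP-D3(BJ)/def2-SVP in the gas phase stands at 52.7 kcal/mol above the minimum at the reactant end of the path; C7-H4 is 2.14 Å long (bond order 0.00), N4-H4 is 1.03 Å long (0.87), C7-C2 is 2.11 Å long (0.72).

Where does the transition state lie? The transition state lies at 53% of the stretch of the path in which the bonds change. The blind forecast that the transition state would be central holds: the three forming and breaking bonds have made 51% of their change in bond order at the transition state, on average: by that measure (under 40% early, over 60% late) it is central; where it lies on the way, in per cent of the stretch, is another measure.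

How high is the saddle point? The calculation yields a 99.7 kcal/mol barrier in electronic energy above the minimum at the reactant end of the path at ωB97M-V/def2-TZVP//B3LYP-D3(BJ)/def2-SVP in the gas phase. The path itself carries a 95.0 kcal/mol barrier in electronic energy above the minimum at the reactant end of the path at B3LYP-D3(BJ)/def2-SVP in the gas phase. The blind forecast of 70.0 kcal/mol for the barrier in electronic energy above the minimum at the reactant end of the path at B3LYP-D3(BJ)/def2-SVP in the gas phase lies 25.0 kcal/mol under the calculated value.

Do the bonds change together or one after the other? The blind forecast that the path would run in one stage holds: along the path the bonds change in one stage. Of the two bonds at C7, C7-C2 is half changed at 47% of the stretch of the path in which the bonds change, and C7-H4 is half changed at 62% of that stretch. As to the sequence, the blind forecast that C7-C2 would change before C7-H4 along the path has the numbers leaning in its favour: they put C7-C2 ahead, though not by enough on every measure for a firm call.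

Then attention turns to N4-H4 and C7-H4: 75% into the stretch of the path in which the bonds change, the electronic energy at B3LYP-D3(BJ)/def2-SVP in the gas phase stands at 61.4 kcal/mol above the minimum at the reactant end of the path; C7-H4 is 1.06 Å long (bond order 0.72), N4-H4 is 1.79 Å long (0.01), C7-C2 is 2.26 Å long (0.05).

The point at 75% of that stretch is not the path's end: its energy stands 50.9 kcal/mol above the minimum at the product end of the path. The calculation gives a reaction energy in electronic energy between the minima at the two ends of the path at B3LYP-D3(BJ)/def2-SVP in the gas phase that comes to 10.5 kcal/mol. At this level and between these minima, the reaction is more uphill than the near-neutral change that the forecaster expected.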